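Problem: for `C#CC[NH:4][CH:3]=O>>[H][H].C#CC[N:4]=[C:3]=O`, how high is the barrier, and which of C3-H3 and H3-H4 is further along at the transition state? The convention for the answer is this: barriers are counted from the reactant as the data set optimised it; unless something else is named they are given in electronic energy, in the gas phase, at ωB97X-D3/def2-TZVP. The energies at ωB97X-D3/def2-TZVP are those of the data set of Grambow, Pattanaik and Green; the set checked that the motion of the imaginary mode fits the bonds that change and reports no path followed down from the saddle point; bond orders, charges and any energy named at B3LYP-D3(BJ)/def2-SVP are ours, on the data set's geometries.

Solution. Read the structures. In the reactant `C#CC[NH:4][CH:3]=O`, the nitrogen N4 carries the hydrogen H4 and is bonded to the formyl carbon C3, which carries the hydrogen H3 and a doubly bonded oxygen. On the product side stand dihydrogen and `C#CC[N:4]=[C:3]=O`, in which N4 and C3 hold no hydrogen. Three bonds therefore change as drawn: C3-H3 breaks, N4-H4 breaks, and H3-H4 forms. The propargyl group on N4 and the carbonyl oxygen are drawn alike on both sides.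

What kind of transition state is this? The reacting atoms C3, N4, H4 and H3 are neighbours around one bond, so they form a ring of four atoms at the saddle point.

How do the distances in that ring look? The calculation gives C3-H3 measuring 1.10 Å in the reactant as the data set optimised it and N4-H4 measuring 1.00 Å. At the saddle point it gives H3-H4 at 0.98 Å and C3-H3 at 1.46 Å and N4-H4 at 1.37 Å at the transition state. For the product side it gives H3-H4 measuring 0.75 Å in the products as the data set optimised them together.

How far has each bond come? For this question, charges are IAO charges and bond orders are Wiberg bond orders in the IAO basis, at B3LYP-D3(BJ)/def2-SVP on the data set's geometries. By that count, C3-H3 has made 57% of its change in bond order at the transition state, and N4-H4 has made 64% of its change in bond order. For the new bond between the two hydrogens, H3-H4 has made 35% of its change in bond order. On the comparison asked for: at the transition state, H3-H4 is less advanced than C3-H3. The bond between C3 and N4 is also to be asked about, and the calculation gives a bond order of 1.52 for C3-N4 at the transition state.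

Do the two hydrogens differ in charge at the saddle point? The calculation gives a charge of -0.07 e on H3 and a charge of 0.25 e on H4.

How high is the barrier? The calculation gives a barrier of 86.4 kcal/mol in electronic energy at ωB97X-D3/def2-TZVP in the gas phase (above the reactant as the data set optimised it). What does the reaction cost between its two sides? Here it gives a reaction energy of 27.4 kcal/mol in electronic energy at ωB97X-D3/def2-TZVP in the gas phase (between the two sides as the data set optimised them). For the back reaction, the addition of dihydrogen to the C3-N4 unit, it gives a reverse barrier of 59.0 kcal/mol in electronic energy at ωB97X-D3/def2-TZVP in the gas phase (above the products as the data set optimised them together, as one complex).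

The answer: a barrier of 86.4 kcal/mol in electronic energy at ωB97X-D3/def2-TZVP in the gas phase (above the reactant as the data set optimised it); C3-H3 further along than H3-H4 at the transition state.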